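Bonds to make and break, for `C[O:5][C:6][CH2:3]c1cccc(F)c1>>C[O:5]/[CH:6]=[CH:3]/c1cccc(F)c1`: H3-C6 forms and H3-C3 breaks. As drawn, from left to right, this step is a 1,2-shift of hydrogen in a singlet carbene.

Inventory of the structures, for my own later use. The reactant is the carbene `C[O:5][C:6][CH2:3]c1cccc(F)c1`. C6 is the carbene carbon: it is drawn with just two neighbours, O5 and C3, and it has no hydrogen on it. O5 carries a methyl group, so C6 bears a methoxy group. C3 sits right next to C6. It is a methylene carbon: it holds two hydrogens, H3 being one of them, and it is bonded to a benzene ring. So the group beside the carbene carbon is a benzyl-type carbon, with the aryl group directly on the atom that gives up H3. The benzene ring has a single fluorine, meta to the ring carbon that holds C3. Neither the fluorine nor any ring atom carries a label, and no bond of the ring is among the bonds that change.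

The product is the enol ether `C[O:5]/[CH:6]=[CH:3]/c1cccc(F)c1`. C6 now holds the former H3, O5 and C3. C3 keeps its other hydrogen and the aryl group. C3-C6 rises to a double bond. As drawn, the methoxy group on C6 and the aryl group on C3 stand trans across that double bond. O5-C6 is drawn single on both sides, and the methyl group stays on O5.

Bookkeeping: C3 and C6 are directly bonded in the reactant, so H3 moves between two neighbouring carbons, and the heavy-atom skeleton is the same on both sides of the arrow. One bond forms and one bond breaks, both at H3. Neither structure has a formal charge. So the reacting atoms are H3, C3 and C6, with a methoxy group on one carbon and an aryl group on the other, and these two groups stay on their carbons from one end of the step to the other.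

A bond's progress is the share made of its change in Wiberg bond order from end to end of the path; the energies, electronic, in the gas phase, at B3LYP-D3(BJ)/def2-SVP, count from the minimum at the reactant end of the path. The step has a barrier of 18.4 kcal/mol and a reaction energy of -55.5 kcal/mol. The saddle point in numbers: H3-C6 1.32 Å (bond order 0.45) and H3-C3 1.33 Å (bond order 0.45). 49%: so far, on the mean, the two forming and breaking bonds have come at the saddle point; over 74 steps of the class, computed alike, the median is 48%, and the middle eight tenths run from 38% to 52%: this step lies inside that span. Of these steps the half with a reaction energy of -53.6 kcal/mol or under has its saddle points at a median of 44%, the other half at 51%: in this class the bonds have come less far at the saddle points of the more downhill steps; this step is of the more downhill half. Beside two other classes computed alike, from the most downhill on, each with its median reaction energy and the median of how far the bonds have come at its saddle points: this step's own class, 74 steps: -53.6 kcal/mol, 48%; 167 steps of the kind a loss of carbon dioxide from a beta-lactone ([2+2] cycloreversion to an alkene): -14.9 kcal/mol, 59%; 164 steps of the kind a [2+2] cycloreversion of a beta-lactone to a ketene and a carbonyl compound: +25.2 kcal/mol, 62%. A next step of this step's class has 10 points to allow for around the class's median: eight of ten or more of its steps keep within that; less far the more downhill that next step is.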